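Start with what is drawn: `C[C:3](=[O:6])[C@H:5](c1ccco1)[SiH:1](C)C`. C3 carries a methyl group and the carbonyl oxygen O6. Right next to it stands C5, which bears one hydrogen, a furan ring and the silicon Si1. Si1 itself holds two methyl groups and a hydrogen. What can that silicon do? It can move from C5 over to O6.

Two drawings give you the two paths: `C[C:3](=[O:6])[C@H:5](c1ccco1)[SiH:1](C)C>>C/[C:3]([O:6][SiH:1](C)C)=[CH:5]/c1ccco1` and `C[C:3](=[O:6])[C@@H:5](c1ccco1)[SiH:1](C)C>>C/[C:3]([O:6][SiH:1](C)C)=[CH:5]\c1ccco1`. The two starting structures are mirror images at C5, but the hand drawn is arbitrary: either enantiomer can take either path. In each path Si1-C5 breaks, Si1-O6 forms, C5-C3 rises to a double bond and C3-O6 drops to a single bond. The bonds give you no way to tell the paths apart, so what does? Their products do: `C/[C:3](=[CH:5]/c1ccco1)[O:6][SiH:1](C)C` is the Z-alkene and `C/[C:3](=[CH:5]\c1ccco1)[O:6][SiH:1](C)C` is the E-alkene. In the Z-alkene the furan ring stands on the same side of the new double bond as O6. In the E-alkene it stands on the same side as the methyl group on C3.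

What would you expect from the drawings alone? The forecaster pictured the furan ring lying in the plane of the developing double bond at the transition state. It reasoned that the group beside the ring across that bond would make the difference. On the E-alkene path that group would be the methyl on C3, and the forecaster thought that this methyl would press hard against the ring. On the Z-alkene path it would be O6, and the forecaster thought that O6 would be a smaller obstacle with its silicon lifted out of the plane. The forecaster expected a mild attraction between the furan oxygen and Si1 on the Z-alkene path as well. The forecaster judged that the Z-alkene path would have the lower barrier, and that the margin would be small but real.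

What follows is electronic energy at ωB97M-V/def2-TZVP on geometries from B3LYP-D3(BJ)/def2-SVP in the gas phase wherever nothing else is named, with each barrier counted from the reactant at its lowest located minimum. The blind forecast that the Z-alkene path would have the lower barrier does not hold: the barrier in electronic energy above the reactant at its lowest located minimum at ωB97M-V/def2-TZVP//B3LYP-D3(BJ)/def2-SVP in the gas phase on the E-alkene path, 27.0 kcal/mol, is lower than that on the Z-alkene path, 30.5 kcal/mol. On the size of the gap, the blind forecast of 1.5 kcal/mol for the gap by which the Z-alkene path would lie below the other, both barriers taken in electronic energy above the reactant at its lowest located minimum at ωB97M-V/def2-TZVP//B3LYP-D3(BJ)/def2-SVP in the gas phase, came out 5.0 kcal/mol too large.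

Now set the two paths side by side. The barrier in electronic energy above the reactant at its lowest located minimum at ωB97M-V/def2-TZVP//B3LYP-D3(BJ)/def2-SVP in the gas phase of the E-alkene path lies 3.5 kcal/mol below that of the Z-alkene path. For the fork as a whole, the E-alkene path is favoured over the Z-alkene path, of the paths computed.

What can you read inside the two transition states? One convention comes along with that question: by bond order is meant the Wiberg bond order in the IAO basis, by charge the IAO charge, at B3LYP-D3(BJ)/def2-SVP. Where on the path do these structures stand? The transition state is central in both paths. And how far have the changing bonds and the charges come by then? The two paths are about the same in the mean share of their change in bond order that the two forming and breaking bonds have made, the charge on C5 and the charge on O6, all at the transition state.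

Do the two changing bonds to silicon keep pace with each other? The synchronicity at the Z-alkene transition state, 0.89, is smaller than that at the E-alkene transition state, 0.97. Turning to the E-alkene path alone, Si1-C5 and Si1-O6 are about equally far along at the E-alkene transition state.

What about the migrating atom itself? The two saddle points show a charge of 1.07 e on Si1 at the Z-alkene transition state and a charge of 1.05 e on Si1 at the E-alkene transition state.

And the products, once each path has run its course? The reaction energy in electronic energy between the separate, relaxed molecules of the two sides at ωB97M-V/def2-TZVP//B3LYP-D3(BJ)/def2-SVP in the gas phase on the E-alkene path, -11.0 kcal/mol, is higher than that on the Z-alkene path, -12.9 kcal/mol.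

Finally, how far does the gap hang on the method? The barrier in electronic energy above the reactant at its lowest located minimum at B3LYP-D3(BJ)/def2-SVP in the gas phase on the E-alkene path, 29.3 kcal/mol, is lower than that on the Z-alkene path, 33.6 kcal/mol.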